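`C[C:1](=O)[N:9](C)/[C:2](C)=[N:8]/c1ccc(C#N)cc1`

Two nitrogens are bonded to C2 in `C[C:1](=O)[N:9](C)/[C:2](C)=[N:8]/c1ccc(C#N)cc1>>C[C:1](=O)[N:8](c1ccc(C#N)cc1)/[C:2](C)=[N:9]/C`: N9 carries a methyl group and an acetyl group, N8 a phenyl ring with a cyano group para to the nitrogen, and C2 itself bears a methyl group. The step drawn here, read from left to right, is a 1,3-shift of an acyl group between the two nitrogens of an amidine.

What is the reactant? It is an amidine with its acyl group on the nitrogen that bears the methyl group. C2 and N8 share the double bond, and N9 is joined to C2 by a single bond. N9 has three carbon neighbours, C1, C2 and its methyl carbon, while N8 has two, C2 and a ring carbon.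

What is the product? It is an isomer of the reactant, again an amidine, with its acyl group on the nitrogen that bears the phenyl ring. Here N8 has three carbon neighbours, C1, C2 and the ring carbon, and N9 has two, C2 and its methyl carbon.

Which bonds change? C1-N8 forms and C1-N9 breaks. N9-C2 rises to a double bond, and C2-N8 drops to a single bond.

Is a charge drawn on either side? Both structures are drawn neutral, and both nitrogens are free of hydrogen in each.

What is the carbon that changes partner? C1 is a carbonyl carbon, double-bonded to its oxygen and bearing a methyl group.

As its zero a barrier has the reactant at its lowest located minimum; no structure was relaxed in a solvent model: each such model acts on the gas-phase geometries as they are; one level serves throughout, B3LYP-D3(BJ)/def2-SVP, and the energies are electronic. This step's barrier is 30.4 kcal/mol in the gas phase and 27.1 kcal/mol in a conductor-like polarizable continuum model of acetonitrile, a shift of -3.3 kcal/mol with the change of medium. Among the steps counted for the class, 86 in all, the same change of medium shifts the barrier by -2.1 kcal/mol in the median, and by -3.8 kcal/mol to -0.8 kcal/mol in eight of ten; this step belongs to those counted and lies within that span. Turning to a further step of this class, take 2.1 kcal/mol off the value in the gas phase, and the result estimates that step's barrier in the conductor-like model of acetonitrile; the margin that goes with the estimate is 1.7 kcal/mol, the farthest that the span runs from its median; the margin takes up the spread of the shift: how near a continuum model comes to a real solvent is another matter; with 1.7 kcal/mol of margin on 2.1 kcal/mol, eight cases of ten share the sign of the shift, while its size runs from -3.8 kcal/mol to -0.8 kcal/mol. This step's barrier by the rule is 30.4 kcal/mol less 2.1 kcal/mol, which is 28.3 kcal/mol; the calculation in the conductor-like model of acetonitrile gives 27.1 kcal/mol, a distance of 1.2 kcal/mol, inside the margin; had nothing been taken off, 3.3 kcal/mol would lie between the two.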